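In `COc1ccc([C:9]2=[CH:3][CH2:6][C:2](=[O:8])[CH2:1]2)cc1>>COc1ccc([C:9]([CH:3]=[CH2:6])=[CH2:1])cc1.[C-:2]#[O+:8]`, the bonds to be broken are C6-C2 and C1-C2, and what has to be made is double-bond character in C6-C3 and C9-C1, between atoms that are already joined.

The step drawn here, read from left to right, is a cheletropic loss of carbon monoxide from a cyclic ketone to a diene.

The starting ketone `COc1ccc([C:9]2=[CH:3][CH2:6][C:2](=[O:8])[CH2:1]2)cc1` is a five-membered ring made of carbon alone, and it is worth walking round it by label. C2 is the ketone carbon, with O8 as its oxygen. On either side of C2 stands a methylene carbon, C1 on one side and C6 on the other. C1 is joined to C9, C6 is joined to C3, and the ring's double bond runs between C3 and C9. C3 carries one hydrogen. C9 carries no hydrogen; it carries the aryl group, a benzene ring with a methoxy group para to C9. Neither C1 nor C6 carries anything beyond its two hydrogens, and the aryl group is the one substituent on the ring. The carbon bearing the aryl group is bonded directly to C1, one of the two carbons that part from C2, while C6 has the hydrogen-bearing C3 as its neighbour.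

Now take the carbonyl out of the ring. C6-C2 breaks and C1-C2 breaks in this one step, and C2 ends up bonded to O8 alone, as carbon monoxide `[C-:2]#[O+:8]`. The C2-O8 link, drawn double in the ketone, is drawn triple in the product, with a formal minus charge on C2 and a formal plus charge on O8. What stays behind is an open chain of four carbons: C1, C9, C3, C6. C6-C3 rises to a double bond, C9-C1 rises to a double bond, and C3-C9 drops to a single bond. That gives the diene `[CH2:6]=[CH:3][C:9](=[CH2:1])c1ccc(OC)cc1`, with C1 and C6 as its methylene ends. The aryl group stays on C9, now an inner carbon of the diene, and its neighbour C3, the other inner carbon, keeps its hydrogen. Counting atoms, one molecule goes in and two come out: the ketone splits into the diene and carbon monoxide.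

A bond's progress is the share made of its change in Wiberg bond order from end to end of the path; the energies, electronic, in the gas phase, at B3LYP-D3(BJ)/def2-SVP, count from the minimum at the reactant end of the path.

This step's barrier is 55.3 kcal/mol and its reaction energy +31.6 kcal/mol.

The saddle point has C6-C2 at 2.17 Å (bond order 0.38) and C1-C2 at 2.07 Å (bond order 0.44).

The 333 steps of its class, computed alike, have a median of 58% for how far the two breaking bonds have come at the saddle point, and eight of ten lie between 56% and 60%; here it is 58% on the mean: this step lies inside that span.

Up to a reaction energy of +28.4 kcal/mol, their median, these steps make up the less uphill half, with saddle points at a median of 57%; the other half at 58%: within a point of each other: in this class the two halves do not part; this step is of the more uphill half.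

Its class beside two others computed alike, in the order of their median reaction energies; each gives that median and the median of how far the bonds have come at the saddle points: 3,848 steps of the kind a Diels-Alder reaction: -34.9 kcal/mol, 35%; 68 steps of the kind a [2+2] cycloaddition of two ketenes to a cyclobutane-1,3-dione: -27.8 kcal/mol, 39%; this step's own class, 333 steps: +28.4 kcal/mol, 58%.

On a next step of this step's class allow for 2 points to either side of the class's median: eight of ten or more of its steps lie within that. For steps of this kind the more reliable ωB97M-V/def2-TZVP puts the reaction energy about 4 kcal/mol lower than B3LYP-D3(BJ)/def2-SVP does, which would make it about +28 kcal/mol for this step. At ωB97M-V/def2-TZVP the median reaction energy for this step's class would be about +24 kcal/mol in place of +28.4 kcal/mol.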